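`CC(C)[N:8]=[C:6]=O.N=[CH2:7]`

Start with the groups on the reacting atoms, which you can read straight off the drawing: an isopropyl group on N8, a doubly bonded oxygen on C6, and a doubly bonded imine nitrogen on C7: `CC(C)[N:8]=[C:6]=O.N=[CH2:7]>>[H]/N=[CH:7]\[C:6](=O)[NH:8]C(C)C`. Sorted by what happens to the bonds, this step stands with steps that start from two molecules, from a public data set, recomputed at one level, in which likewise a carbon-carbon bond forms, a hydrogen-nitrogen bond forms, a carbon-hydrogen bond breaks and a carbon-nitrogen double bond becomes a single bond. In the steps of one class the same bonds change and the same ones share an atom; the members have at most 10 non-hydrogen atoms. What are the two molecules? The one on the left is isopropyl isocyanate: N8 carries the isopropyl group and is double-bonded to C6, and C6 is double-bonded to oxygen as well. The one on the right is methanimine: C7 carries H7 and a second hydrogen, and is double-bonded to a nitrogen bearing one hydrogen of its own. Which bonds change? C6-C7 forms, joining the two molecules carbon to carbon. H7 changes partner: C7-H7 breaks and N8-H7 forms. N8-C6 drops to a single bond. What do these atoms make at the saddle point? There C6, C7, H7 and N8 form a ring of four atoms. What is new in the product? C6 now bears C7, N8 and its oxygen as an amide carbon, N8 bears the former H7 beside its isopropyl group, and C7 bears C6, its imine nitrogen and one hydrogen. B3LYP-D3(BJ)/def2-SVP, gas phase, for energies, geometries and harmonic frequencies alike; in this class two molecules meet at the saddle point, and both barriers count from the separated molecules. Vibrations keep half a quantum each even at absolute zero: the zero-point energy; its change on the way to the saddle point goes into the barrier. -2.0 kcal/mol: that is the correction of this step, whose barrier is 62.4 kcal/mol in electronic energy and 60.4 kcal/mol with zero-point energy. Four in five of 75 counted steps of the class show a correction from -2.5 kcal/mol to -0.5 kcal/mol, median -1.8 kcal/mol; this step's correction lies inside that range. For a further step of the class: its electronic barrier less 1.8 kcal/mol, margin 1.3 kcal/mol: enough in at least four of five counted steps. Here: 60.6 kcal/mol with the median correction, 60.4 kcal/mol by the calculation: 0.2 kcal/mol apart, inside the margin.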